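`COC/[C:7](C)=[S+:2]/[O-:6].COC(=O)[CH:8]=[CH2:9]`

The ring of reacting atoms at the saddle point has five atoms, C7, S2, O6, C8 and C9, and it belongs to this step: `COC/[C:7](C)=[S+:2]/[O-:6].COC(=O)[CH:8]=[CH2:9]>>COC[C@@:7]1(C)[S:2][O:6][C@@H:8](C(=O)OC)[CH2:9]1`. As drawn, from left to right, this step is a 1,3-dipolar cycloaddition of a sulfine (a thiocarbonyl oxide) to an alkene.

C7 carries a methyl group and a methoxymethyl group. C8 carries the methoxycarbonyl group, and C9 is the methylene end of the alkene. The new bonds are C7-C9 and O6-C8. C7-S2 drops to a single bond, and C9-C8 drops to a single bond. The transition state is endo.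

Where was the geometry found? The saddle point and the minima on both sides were optimised at B3LYP-D3(BJ)/def2-SVP in the gas phase. Every other level in this text is a single point on those geometries. That leaves three questions. How high is the barrier at each level? What reaction energy does each level give? How far does each single point lie from the geometry's own level?

The barrier comes first. Unless something else is named, an energy here is an electronic energy at B3LYP-D3(BJ)/def2-SVP in the gas phase, and a barrier is counted from the separated molecules. The step starts from a barrier of 6.3 kcal/mol in electronic energy above the separated molecules at B3LYP-D3(BJ)/def2-SVP in the gas phase. The first single point brings a barrier of 17.6 kcal/mol in electronic energy above the separated molecules at B3LYP/6-31G(d)//B3LYP-D3(BJ)/def2-SVP in the gas phase. A second one gives a barrier of 17.1 kcal/mol in electronic energy above the separated molecules at B3LYP-D3(BJ)/def2-TZVP//B3LYP-D3(BJ)/def2-SVP in the gas phase. The third comes out with a barrier of 9.2 kcal/mol in electronic energy above the separated molecules at M06-2X/6-31G(d)//B3LYP-D3(BJ)/def2-SVP in the gas phase. A fourth brings a barrier of 5.9 kcal/mol in electronic energy above the separated molecules at PBE0-D3(BJ)/def2-SVP//B3LYP-D3(BJ)/def2-SVP in the gas phase. The fifth gives a barrier of 22.3 kcal/mol in electronic energy above the separated molecules at ωB97X-D/def2-TZVP//B3LYP-D3(BJ)/def2-SVP in the gas phase.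

What about the two ends of the step, the open partners and the ring product? The optimised structures themselves give a reaction energy in electronic energy between the separate, relaxed molecules of the two sides at B3LYP-D3(BJ)/def2-SVP in the gas phase that comes to -38.8 kcal/mol. In the same order, the single points begin with a reaction energy in electronic energy between the separate, relaxed molecules of the two sides at B3LYP/6-31G(d)//B3LYP-D3(BJ)/def2-SVP in the gas phase that comes to -29.2 kcal/mol. The second brings a reaction energy in electronic energy between the separate, relaxed molecules of the two sides at B3LYP-D3(BJ)/def2-TZVP//B3LYP-D3(BJ)/def2-SVP in the gas phase that comes to -20.4 kcal/mol. Then comes a reaction energy in electronic energy between the separate, relaxed molecules of the two sides at M06-2X/6-31G(d)//B3LYP-D3(BJ)/def2-SVP in the gas phase that comes to -47.4 kcal/mol. The fourth gives a reaction energy in electronic energy between the separate, relaxed molecules of the two sides at PBE0-D3(BJ)/def2-SVP//B3LYP-D3(BJ)/def2-SVP in the gas phase that comes to -45.7 kcal/mol. The fifth brings a reaction energy in electronic energy between the separate, relaxed molecules of the two sides at ωB97X-D/def2-TZVP//B3LYP-D3(BJ)/def2-SVP in the gas phase that comes to -26.6 kcal/mol.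

That leaves the distance of each barrier from the geometry's own level, taken once more in the same order. To begin with, going from B3LYP-D3(BJ)/def2-SVP to B3LYP/6-31G(d)//B3LYP-D3(BJ)/def2-SVP, in electronic energy in the gas phase, raises the barrier, counted from the separated molecules, by 11.3 kcal/mol. Next, going from B3LYP-D3(BJ)/def2-SVP to B3LYP-D3(BJ)/def2-TZVP//B3LYP-D3(BJ)/def2-SVP, in electronic energy in the gas phase, raises the barrier, counted from the separated molecules, by 10.8 kcal/mol. For the third single point, going from B3LYP-D3(BJ)/def2-SVP to M06-2X/6-31G(d)//B3LYP-D3(BJ)/def2-SVP, in electronic energy in the gas phase, raises the barrier, counted from the separated molecules, by 2.9 kcal/mol. For the fourth, going from B3LYP-D3(BJ)/def2-SVP to PBE0-D3(BJ)/def2-SVP//B3LYP-D3(BJ)/def2-SVP, in electronic energy in the gas phase, moves the barrier, counted from the separated molecules, by 0.4 kcal/mol, which counts as about the same. And for the fifth, going from B3LYP-D3(BJ)/def2-SVP to ωB97X-D/def2-TZVP//B3LYP-D3(BJ)/def2-SVP, in electronic energy in the gas phase, raises the barrier, counted from the separated molecules, by 16.0 kcal/mol.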